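`[CH:1]#[N+:4][NH-:6].COC(OC)[CH:9]=[C:3](C)C`

Five atoms make up the ring in which the bonds change: C1, N4 and N6 of `[CH:1]#[N+:4][NH-:6]`, and C9 and C3 of the carbon-carbon double bond in the partner `COC(OC)[CH:9]=[C:3](C)C`. The whole step as drawn for the dimethoxymethyl member is `[CH:1]#[N+:4][NH-:6].COC(OC)[CH:9]=[C:3](C)C>>COC(OC)[C@H:9]1[CH:1]=[N:4][NH:6][C:3]1(C)C`, and for the methoxymethyl member it is `[CH:1]#[N+:4][NH-:6].COC[CH:9]=[C:3](C)C>>COC[C@@H:9]1[CH:1]=[N:4][NH:6][C:3]1(C)C`. Two bonds form, C1-C9 and N6-C3. C9-C3 drops to a single bond, and C1-N4, drawn triple at the start, is drawn double in the new ring. C3 carries two methyl groups in both members, and the three atoms C1, N4 and N6 are identical in both.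

The one change sits on C9, an atom that gains a bond in this step. The methoxymethyl group has one methoxy group on the carbon attached to C9, and the dimethoxymethyl group has two on that carbon. That carbon itself neither forms nor loses a bond in the drawn reaction. What does the extra methoxy group do to the barrier? How far have the new bonds come at the saddle point? Where does the step end?

For the energies, unless something else is named, barriers are counted from the separated molecules and given in electronic energy, in the gas phase, at ωB97M-V/def2-TZVP//B3LYP-D3(BJ)/def2-SVP. Between the two members, going from the methoxymethyl member to the dimethoxymethyl member lowers the barrier in electronic energy above the separated molecules at ωB97M-V/def2-TZVP//B3LYP-D3(BJ)/def2-SVP in the gas phase by 1.9 kcal/mol, from 9.6 kcal/mol to 7.7 kcal/mol.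

The saddle point comes next. The bond to ask about at the changed atom is C1-C9, and its partner across the ring is N6-C3. For what follows, bond orders are Wiberg bond orders in the IAO basis, at B3LYP-D3(BJ)/def2-SVP. How far has each bond come, and how evenly do the two change? In this pair, the transition state is early in both members. Bond by bond, the two members are about the same in the mean share of their change in bond order that the two forming bonds have made, the share of its change in bond order that C1-C9 has made, the share of its change in bond order that N6-C3 has made and the synchronicity, all at the transition state.

The step ends in the rings `COC(OC)[C@H:9]1[CH:1]=[N:4][NH:6][C:3]1(C)C` and `COC[C@@H:9]1[CH:1]=[N:4][NH:6][C:3]1(C)C`, each holding the group on C9 and the two methyl groups on C3. For these two products, the reaction energy in electronic energy between the separate, relaxed molecules of the two sides at ωB97M-V/def2-TZVP//B3LYP-D3(BJ)/def2-SVP in the gas phase for the methoxymethyl member, -70.0 kcal/mol, is lower than that for the dimethoxymethyl member, -68.7 kcal/mol.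

Recounted at the level of the geometries, the barrier in electronic energy above the separated molecules at B3LYP-D3(BJ)/def2-SVP in the gas phase for the dimethoxymethyl member, 4.2 kcal/mol, is lower than that for the methoxymethyl member, 5.5 kcal/mol.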